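`COc1ccccc1[C@H:6]1[O:1][C:9](=O)[C:8]1(C)C`

As a synthetic chemist I start with what hangs on the ring. The ring has four members: C6, O1, C9 and C8. C6 carries one hydrogen and an aryl group, a benzene ring with a methoxy group on the carbon next to the point of attachment. C8, the neighbouring ring carbon, carries two methyl groups and no hydrogen. C9 is the carbonyl carbon, bonded to C8 and O1, with its second oxygen outside the ring. O1 is the ring oxygen, joined to C6 and C9. The reaction as drawn is `COc1ccccc1[C@H:6]1[O:1][C:9](=O)[C:8]1(C)C>>COc1ccccc1[CH:6]=[C:8](C)C.O=[C:9]=[O:1]`. As drawn, from left to right, this step is a loss of carbon dioxide from a beta-lactone ([2+2] cycloreversion to an alkene).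

Two ring bonds have to go: C8-C9 breaks and C6-O1 breaks. The ring then comes apart into two molecules. C6 and C8 keep their aryl, hydrogen and methyl groups and make up the alkene, so C8-C6 rises to a double bond. C9 leaves with both of its oxygens as carbon dioxide, so O1-C9 rises to a double bond. Anyone planning to make this alkene from the ring has two open questions. How high is the barrier for this step? And how far does that number differ from one level of theory to another?

The saddle point and the minima on both sides were optimised at one level, B3LYP-D3(BJ)/def2-SVP, and every other level here is a single point on those structures. The level is B3LYP-D3(BJ)/def2-SVP in the gas phase and the energies are given in electronic energy, unless something else is named; a barrier is counted from the reactant at its lowest located minimum. The calculation gives this step a barrier in electronic energy above the reactant at its lowest located minimum at B3LYP-D3(BJ)/def2-SVP in the gas phase that comes to 37.2 kcal/mol. The first single point gives a barrier in electronic energy above the reactant at its lowest located minimum at ωB97X-D/def2-SVP//B3LYP-D3(BJ)/def2-SVP in the gas phase that comes to 45.8 kcal/mol. The second single point gives a barrier in electronic energy above the reactant at its lowest located minimum at ωB97X-D/def2-TZVP//B3LYP-D3(BJ)/def2-SVP in the gas phase that comes to 42.6 kcal/mol.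

Now the reaction energies. For the whole step the calculation finds a -7.5 kcal/mol reaction energy in electronic energy between the separate, relaxed molecules of the two sides at B3LYP-D3(BJ)/def2-SVP in the gas phase. Next comes a -3.0 kcal/mol reaction energy in electronic energy between the separate, relaxed molecules of the two sides at ωB97X-D/def2-SVP//B3LYP-D3(BJ)/def2-SVP in the gas phase. The third figure is a -8.9 kcal/mol reaction energy in electronic energy between the separate, relaxed molecules of the two sides at ωB97X-D/def2-TZVP//B3LYP-D3(BJ)/def2-SVP in the gas phase.

That leaves each single point set against the level of the geometries, for the barrier of this one saddle point. For the first single point, going from B3LYP-D3(BJ)/def2-SVP to ωB97X-D/def2-SVP//B3LYP-D3(BJ)/def2-SVP, in electronic energy in the gas phase, raises the barrier, counted from the reactant at its lowest located minimum, by 8.6 kcal/mol. For the second, going from B3LYP-D3(BJ)/def2-SVP to ωB97X-D/def2-TZVP//B3LYP-D3(BJ)/def2-SVP, in electronic energy in the gas phase, raises the barrier, counted from the reactant at its lowest located minimum, by 5.4 kcal/mol.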